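`CC1(C)N=C(N)N=C(N)N1c1cccc([C:2](CCl)=[O:5])c1.[RuH2:4]<-1<-2(<-[C-]#[O+])<-[P](CC[NH:1]1CC[P]2(C)C)(C)C`

On both sides of the step, the aryl ring keeps its diamino-dimethyl-dihydrotriazine ring, C2 keeps its chloromethyl group, and Ru4 keeps its carbon monoxide, its other hydride and its pincer. The step takes a chloromethyl aryl ketone and a ruthenium dihydride to an alkoxide and a ruthenium cation: `CC1(C)N=C(N)N=C(N)N1c1cccc([C:2](CCl)=[O:5])c1.[RuH2:4]<-1<-2(<-[C-]#[O+])<-[P](CC[NH:1]1CC[P]2(C)C)(C)C>>CC1(C)N=C(N)N=C(N)N1c1cccc([C@H:2](CCl)[O-:5])c1.[RuH+:4]<-1<-2(<-[NH:1](CC[P]1(C)C)CC[P]2(C)C)<-[C-]#[O+]`

In the starting complex Ru4 holds carbon monoxide and an amine pincer with two dimethylphosphino arms. Which bonds change? By the drawing, C2-H4 forms, and Ru4-H4 breaks. In kind, the step is a hydride transfer from ruthenium to a carbonyl carbon, which gives an ion pair. The two molecules make up one complex at the start. Both geometries and energies were obtained with OrbMol v2 (a neural network potential). No bond lengths are given for the start and the end, as too few were checked.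

The forecaster had the structures, the type of step, the method and a remark on the start, but no number. The forecaster began at the metal and reasoned that the two hydrides on Ru4 pushed hard against each other, which left H4 weakly held and ready to leave. It added that the basic phosphino arms and the amine fed the metal with electrons, while only the carbon monoxide drew density back. It judged C2 strongly electrophilic, with the chlorine on the neighbouring carbon withdrawing electrons and the aryl ring bearing an electron-poor guanidine-like substituent. It expected H1 to hydrogen-bond to O5 in the complex and at the saddle point, easing the growing negative charge, and it foresaw a low barrier for an outer-sphere delivery with little reorganisation. It placed the saddle point early to middling, with the bond from Ru4 to H4 only modestly stretched and the new bond from C2 to H4 still long. It weighed the cost of charge separation in the gas phase against the tight hold on the alkoxide, the pull of the chlorine, the relief at the metal and the new carbon-hydrogen bond. It settled on a slightly exothermic step.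

The calculated saddle point comes first. C2-H4 is 1.69 Å at the top, and for C2-H4 at the transition state the guess stood at 1.68 Å, 0.01 Å too short. Ru4-H4 is 1.75 Å at the top, and for Ru4-H4 at the transition state the guess came to 1.82 Å, 0.07 Å too long. At the top O5···H1 comes to 1.79 Å, and at the top N1-H1 measures 1.03 Å. At the top O5-C2 measures 1.24 Å, and Ru4-N1 reads 2.19 Å at the top. The angle Ru4-H4-C2 measures 147° at the top, and at the top the angle N1-H1-O5 comes to 158°.

At the finish C2 is bonded to the former H4, O5, the chloromethyl group and the aryl ring. At the end H1 is still on N1 and holds O5, and the two ions lie together as a pair. Though it is not drawn, at the end H4 is still held by Ru4 as well.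

OrbMol v2 was fitted to ωB97M-V/def2-TZVPD; a small network trained at this level on like steps corrected the electronic energies. Electronic energies contain no zero-point energy, and a hydrogen moves in this step. How tall is the barrier? Barriers are counted from the starting form, as gas-phase electronic energy. The step takes a climb of 2.7 kcal/mol to the saddle point. The barrier counts from one arrangement and conformer of the partners, and a lower one is not ruled out. For the barrier the forecast stood at 6.0 kcal/mol, 3.3 kcal/mol too high. The second minimum sits 2.9 kcal/mol below the first, and the guess for end minus start, -4.0 kcal/mol, lay 1.1 kcal/mol too low. The profile also holds 5.6 kcal/mol for the reverse step. In one direction, forward or back, the barrier is near the error of the method.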